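`c1ccc([CH:9]=[N+:2]=[N-:8])cc1.CC[C:4]#[CH:6]`

How does the barrier of this ring closure change when the group on C4 changes, and what else changes along with it?

Begin with the ring of five atoms in which the bonds change, and look at it in the ethyl member as drawn: `c1ccc([CH:9]=[N+:2]=[N-:8])cc1.CC[C:4]#[CH:6]>>CC[C:4]1=[CH:6][N:8]=[N:2][C@H:9]1c1ccccc1`. Walk round that ring one molecule at a time. The molecule `[N-:8]=[N+:2]=[CH:9]c1ccccc1` brings a chain of three atoms: C9, which bears the phenyl ring and one hydrogen, then N2, then N8 at the end. N2 carries the formal plus charge and N8 the formal minus charge. The other molecule, `[CH:6]#[C:4]CC`, brings two atoms joined by a triple bond: C4, which bears the ethyl group, and C6, which bears a hydrogen. Three atoms and two atoms make a ring of five.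

Two bonds form, C9-C4 and N8-C6. Keep the ring in view as you read: each new bond joins one end of the chain to one carbon of the triple bond, C9 to the carbon with the group and N8 to the carbon with the hydrogen. Two molecules go in and one comes out, and that one is `CC[C:4]1=[CH:6][N:8]=[N:2][C@H:9]1c1ccccc1`. As drawn there, C9-N2 drops to a single bond, and C4-C6 is a double bond where the starting molecule had a triple one. C9 has become a ring carbon with four single bonds, and the formal charges on N2 and N8 are gone.

All four members start from that same molecule with C9, N2 and N8, and in all four the same two bonds form, with a ring of five atoms at the transition state. What differs is the one group on C4. That group sits directly on a reacting atom, and in the product it stays on C4, which is then a ring atom bonded to C9 and to C6. The ethyl member you have seen. The methoxymethyl member uses `C#CCOC`, the cyclopropyl member `C#CC1CC1`, and the methyl member `C#CC`.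

Read these groups by the atom that touches C4. In all four it is a carbon. Ethyl and methyl are plain carbon chains, of two carbons and of one. Methoxymethyl is a chain as well, with an oxygen as the second atom out from C4. In cyclopropyl, the carbon on C4 belongs to a ring of three carbons. As drawn, the members fall into three groups: the two plain chains, the chain with an oxygen in it, and the group with its own ring.

Before any number, keep three questions apart. How high is the climb for each group? Which other quantity changes from member to member? How far have the two new bonds come at the transition state?

Now the climb. One convention serves all the energies here: the setting, unless another is named: electronic energy, ωB97M-V/def2-TZVP//B3LYP-D3(BJ)/def2-SVP, the gas phase, with a barrier measured from the separated molecules. Set the methoxymethyl member beside the ethyl member: the barrier in electronic energy above the separated molecules at ωB97M-V/def2-TZVP//B3LYP-D3(BJ)/def2-SVP in the gas phase for the methoxymethyl member, 13.1 kcal/mol, is lower than that for the ethyl member, 17.1 kcal/mol. The remaining two go side by side as well: the barrier in electronic energy above the separated molecules at ωB97M-V/def2-TZVP//B3LYP-D3(BJ)/def2-SVP in the gas phase for the methyl member, 18.0 kcal/mol, is higher than that for the cyclopropyl member, 16.7 kcal/mol. Across all four, the calculation arrives at a range of 4.9 kcal/mol between the lowest and the highest value of the barrier in electronic energy above the separated molecules at ωB97M-V/def2-TZVP//B3LYP-D3(BJ)/def2-SVP in the gas phase in the series. Beside it stands a range of 5.7 kcal/mol between the lowest and the highest value of the barrier in electronic energy above the separated molecules at B3LYP-D3(BJ)/def2-SVP in the gas phase in the series.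

You also asked what else changes, and we take that one quantity at a time. The natural place to begin is the whole step, from the two separate molecules to the ring. Does the reaction energy change along with the barrier? In rising order of the reaction energy in electronic energy between the separate, relaxed molecules of the two sides at ωB97M-V/def2-TZVP//B3LYP-D3(BJ)/def2-SVP in the gas phase: the methoxymethyl member, -54.6 kcal/mol; the ethyl member, -53.0 kcal/mol, and the cyclopropyl member, -52.9 kcal/mol, and the methyl member, -52.3 kcal/mol, about the same.

The next quantities sit on single atoms of the ring, and the last one concerns the new bonds, so the terms come here. By bond order is meant the Wiberg bond order in the IAO basis, by charge the IAO charge, at B3LYP-D3(BJ)/def2-SVP. What charge does C4, the atom that carries the group, bear at the transition state? In rising order of the charge on C4 at the transition state: the methoxymethyl member, -0.08 e; the cyclopropyl member, -0.05 e, and the ethyl member, -0.05 e, and the methyl member, -0.04 e, about the same.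

C6 is the other carbon of the triple bond, the one with the hydrogen, and it is the atom that N8 reaches for. What charge sits there? The optimised structures place -0.26 e on C6 at the transition state of the ethyl member and -0.24 e on C6 at the transition state of the methoxymethyl member. For the remaining two they place -0.26 e on C6 at the transition state of the cyclopropyl member and -0.25 e on C6 at the transition state of the methyl member.

Now the third question: how far have the two new bonds come? The transition state is early in all four members. I will give the bonds pair by pair, starting where we started, with the group drawn at the top. C9-C4 has made 29% of its change in bond order at the transition state of the ethyl member, and N8-C6 has made 26% of its change in bond order. At the transition state of the ethyl member, C9-C4 and N8-C6 are about equally far along. Now the chain with the oxygen in it: C9-C4 has made 29% of its change in bond order at the transition state of the methoxymethyl member, and N8-C6 has made 25% of its change in bond order. Then the group with its own ring: C9-C4 has made 29% of its change in bond order at the transition state of the cyclopropyl member, and N8-C6 has made 26% of its change in bond order. Then the plain chain of one carbon: C9-C4 has made 29% of its change in bond order at the transition state of the methyl member, and N8-C6 has made 27% of its change in bond order. In that pair, C9-C4 and N8-C6 are about equally far along at the transition state of the methyl member.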